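A: Start with the bonds that have to be made and broken in `c1cncc(C2(c3cccnc3)C[C:4](=[O+:7][O-:5])C2)c1>>c1cncc(C2(c3cccnc3)C[C:4]3(C2)[O:5][O:7]3)c1`. C4-O5 forms, and C4-O7 drops to a single bond. The two oxygens stay joined to each other. On the left, O7 carries the formal plus charge and O5 the formal minus charge; on the right, both charges are gone.

B: So O5 is the atom that reaches C4, while O7 stays bonded to it. What does the product ring look like?

A: Two oxygens and one carbon make a three-membered ring. That carbon also belongs to a four-membered ring, and the carbon opposite it there carries two pyridyl groups.

The step drawn here, read from left to right, is a closure of a carbonyl oxide to a dioxirane.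

B: Then here are the open questions. How high is the barrier, and counted from where? Does the number stay put when the level or the medium changes?

A: One convention, then: what follows is electronic energy at ωB97M-V/def2-TZVP on geometries from B3LYP-D3(BJ)/def2-SVP in the gas phase, with each barrier counted from the reactant at its lowest located minimum, wherever nothing else is named.

B: What does the closure cost?

A: The calculation finds a barrier that comes to 16.9 kcal/mol in electronic energy above the reactant at its lowest located minimum at ωB97M-V/def2-TZVP//B3LYP-D3(BJ)/def2-SVP in the gas phase.

B: This is one molecule, with two partners nowhere in the drawing. Which other zero is there?

A: The minimum at the reactant end of the path is a starting point of its own. Counted from there, the closure has a barrier that comes to 16.9 kcal/mol in electronic energy above the minimum at the reactant end of the path at ωB97M-V/def2-TZVP//B3LYP-D3(BJ)/def2-SVP in the gas phase.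

B: Now keep the geometries and change the level.

A: Level after level on the same structures (the saddle point and the minima on both sides, from B3LYP-D3(BJ)/def2-SVP), the barrier in electronic energy above the reactant at its lowest located minimum in the gas phase reads 19.6 kcal/mol at B3LYP-D3(BJ)/def2-SVP, 19.6 kcal/mol at M06-2X/6-311+G(d,p), 19.5 kcal/mol at M06-2X/def2-TZVP and 16.9 kcal/mol at ωB97M-V/def2-TZVP.

B: How do those values stand against the level of the geometry?

A: From B3LYP-D3(BJ)/def2-SVP to M06-2X/6-311+G(d,p)//B3LYP-D3(BJ)/def2-SVP the barrier, counted from the reactant at its lowest located minimum, moves by 0.0 kcal/mol: the two values count as about the same; both barriers are in electronic energy in the gas phase. Beside that, with B3LYP-D3(BJ)/def2-SVP as the reference, M06-2X/def2-TZVP//B3LYP-D3(BJ)/def2-SVP moves the barrier, counted from the reactant at its lowest located minimum, by no more than 0.1 kcal/mol, in electronic energy in the gas phase: the two values count as about the same.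

B: And with a continuum solvent around the molecule?

A: At B3LYP-D3(BJ)/def2-SVP, in electronic energy, a conductor-like polarizable continuum model of acetonitrile in place of the gas phase moves the barrier, counted from the reactant at its lowest located minimum, by 0.4 kcal/mol: the two values count as about the same. Next, at B3LYP-D3(BJ)/def2-SVP, in electronic energy, the SMD (solvation model based on density) continuum model of acetonitrile in place of the gas phase moves the barrier, counted from the reactant at its lowest located minimum, by 0.2 kcal/mol: the two values count as about the same.

B: And the second solvent?

A: At B3LYP-D3(BJ)/def2-SVP, in electronic energy, a conductor-like polarizable continuum model of toluene in place of the gas phase moves the barrier, counted from the reactant at its lowest located minimum, by 0.2 kcal/mol: the two values count as about the same. Then, at B3LYP-D3(BJ)/def2-SVP, in electronic energy, the SMD (solvation model based on density) continuum model of toluene in place of the gas phase moves the barrier, counted from the reactant at its lowest located minimum, by 0.0 kcal/mol: the two values count as about the same.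

B: Where does the step lead?

A: The closure shows a reaction energy that comes to -22.3 kcal/mol in electronic energy between the minima at the two ends of the path at B3LYP-D3(BJ)/def2-SVP in the gas phase. The path ends with a reaction energy that comes to -26.2 kcal/mol in electronic energy between the minima at the two ends of the path at ωB97M-V/def2-TZVP//B3LYP-D3(BJ)/def2-SVP in the gas phase.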